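`CC(C)(C)/[CH:6]=[CH:9]/[CH2:5][SiH:1](C)C>>CC(C)(C)[C@H:6]([SiH:1](C)C)[CH:9]=[CH2:5]`

`CCC(=O)/[CH:6]=[CH:9]/[CH2:5][SiH:1](C)C>>CCC(=O)[C@@H:6]([CH:9]=[CH2:5])[SiH:1](C)C`

The two reactions drawn here belong to one class: read from left to right, each is a 1,3-silyl shift of an allylsilane.

The tert-butyl member and the propanoyl member share one reacting frame: a dimethylsilyl group, whose silicon Si1 carries two methyl groups and one hydrogen, is bonded to the methylene carbon C5, and C5 is attached to C9 of the carbon-carbon double bond C9-C6. In both reactions, Si1-C6 forms and Si1-C5 breaks in the same step, while C5-C9 rises to a double bond and C9-C6 drops to a single bond. Silicon passes from C5 to C6, and C9 stands between them, bonded to neither Si1 nor any new group as drawn.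

The one group that is changed sits on C6, an atom that gains a bond. In the tert-butyl member, C6 is bonded to the quaternary carbon of a tert-butyl group. In the propanoyl member, C6 is bonded to the carbonyl carbon of a propanoyl group, which makes that reactant a ketone with its carbonyl carbon attached to the alkene. Each product has a terminal vinyl group on C6. C6 also bears hydrogen, the dimethylsilyl group and the varied group, and is a stereocentre, drawn as one configuration.

No structure is optimised anew in the solvent model: the geometries are the gas-phase ones; two barriers that lie 1.0 kcal/mol or less apart count as too close to call; electronic energy and the level B3LYP-D3(BJ)/def2-SVP hold for every barrier here; both members' barriers are counted from the reactant at its lowest located minimum.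

The tert-butyl member's barrier stands at 52.1 kcal/mol and the propanoyl member's at 43.0 kcal/mol in the gas phase; between the two lies a gap of 9.1 kcal/mol, the propanoyl member being the lower.

In a conductor-like polarizable continuum model of toluene the calculation gives 51.9 kcal/mol for the tert-butyl member and 42.3 kcal/mol for the propanoyl member; the gap is 9.6 kcal/mol, and the lower barrier is the propanoyl member's.

With the change of medium the tert-butyl member's barrier moves by -0.2 kcal/mol and the propanoyl member's by -0.7 kcal/mol; the gap, the propanoyl member's barrier less the tert-butyl member's, goes from -9.1 kcal/mol to -9.6 kcal/mol: a move of 0.5 kcal/mol.

With 245 pairs of 186 reactions of this class counted, the same change of medium moves a barrier by 0.6 kcal/mol in the median and a pair's gap by 0.2 kcal/mol, sizes without sign; eight of ten gaps move by 0.5 kcal/mol or less; counted over the 158 pairs whose gap is called in the gas phase: the same order in the conductor-like model of toluene in 154, the other order in none, too close to call in 4; the count holds this pair too.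

As for a further pair of this class, the gap in the gas phase carries over to the conductor-like model of toluene as it is, within 0.5 kcal/mol in eight cases of ten; a single barrier is another matter: its median move, 0.6 kcal/mol, is at least twice the gap's, 0.2 kcal/mol; none of these numbers says how accurate the continuum model is.

Here the gap moves by 0.5 kcal/mol and so lies within the 0.5 kcal/mol that eight of ten keep; the order of the two holds, with the propanoyl member the lower in the gas phase as in the conductor-like model of toluene.

How often such an estimate holds was counted on some computed cases of the class; for further cases it may hold less often.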